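In `C[CH:6](C)[C:5](=O)/[C:2](N)=[CH:7]/N>>C[CH:6](C)[C:2]1(N)[C:5](=O)[CH:7]1N` the carbonyl carbon C5 carries the isopropyl group through its central carbon C6, and its other neighbour is C2. C2 bears an amino group and is double-bonded to C7, which bears the second amino group. The product holds a three-membered ring of C2, C5 and C7, with the ketone at C5 and the isopropyl group now on C2.

Two bonds form, C6-C2 and C5-C7, and C6-C5 breaks. C2-C7 drops to a single bond. Each amino group stays on its carbon, and the oxygen stays on C5.

What should happen, judged from the drawing alone? The forecaster reasoned that losing the conjugation between the amino group on C7 and the carbonyl, and closing a small ring, would make the step strongly uphill. It concluded that the transition state should sit late. The forecaster judged C7 to be the nucleophilic end of the chain and C5 the electrophilic carbon, but was probably mistaken about C7, which as the enone's β carbon is the more electrophilic end of the alkene. It expected C7 to bond to C5 as the first event, leaving C2 electron-poor. It reasoned that C6 would then slide from C5 to C2, so that the path would run in two stages. The forecaster thought that disrupting the conjugation, forming the ring and shifting the alkyl group would all add to the barrier.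

In the calculation that now takes over, energies are given in electronic energy at B3LYP-D3(BJ)/def2-SVP in the gas phase, unless something else is named, and a barrier is counted from the minimum at the reactant end of the path, and by bond order is meant the Wiberg bond order in the IAO basis.

Where do C5-C7 and C6-C2 stand on the way up? At 25% of the stretch of the path in which the bonds change the electronic energy at B3LYP-D3(BJ)/def2-SVP in the gas phase is 75.5 kcal/mol above the minimum at the reactant end of the path, with C6-C2 at 2.42 Å (bond order 0.02), C5-C7 at 1.74 Å (0.55), C6-C5 at 1.55 Å (0.90).

Where does the transition state lie? The transition state lies at 56% of the stretch of the path in which the bonds change. As to its place, the blind forecast that the transition state would be late does not hold: judged by how far the bond changes have come, the transition state is central.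

How high is the summit? The climb to this saddle point comes to a barrier of 90.4 kcal/mol in electronic energy above the minimum at the reactant end of the path at B3LYP-D3(BJ)/def2-SVP in the gas phase. The same geometry at a second level gives a barrier of 88.4 kcal/mol in electronic energy above the minimum at the reactant end of the path at ωB97M-V/def2-TZVP//B3LYP-D3(BJ)/def2-SVP in the gas phase. The blind forecast of 48.0 kcal/mol for the barrier in electronic energy above the minimum at the reactant end of the path at B3LYP-D3(BJ)/def2-SVP in the gas phase was 42.4 kcal/mol too low.

How far has each bond come at the saddle point? At the transition state, C6-C2 is less advanced than C5-C7, and at the transition state, C6-C5 is less advanced than C5-C7.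

Do the bonds change together or one after the other? C5-C7 reaches half of its change at 21% of the stretch of the path in which the bonds change, C6-C5 reaches half of its change at 56% of that stretch, and C6-C2 reaches half of its change at 73% of that stretch. Along the path C5-C7 changes before C6-C5. For the sequence of the two forming bonds, the blind forecast that C5-C7 would change before C6-C2 along the path holds: along the path C5-C7 changes before C6-C2. The forecast that the path would run in two stages does not hold: the path has a single stage.

Beyond the summit, C6-C2 and C6-C5 are the bonds to read: at 75% of the stretch of the path in which the bonds change the electronic energy at B3LYP-D3(BJ)/def2-SVP in the gas phase is 82.5 kcal/mol above the minimum at the reactant end of the path, with C6-C2 at 2.05 Å (bond order 0.52), C5-C7 at 1.52 Å (0.88), C6-C5 at 2.19 Å (0.17).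

At 75% of that stretch the path is not yet at its end: the energy there lies 40.5 kcal/mol above the minimum at the product end of the path. The step carries a 42.0 kcal/mol reaction energy in electronic energy between the minima at the two ends of the path at B3LYP-D3(BJ)/def2-SVP in the gas phase.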